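Which bonds have to be made and broken, and between which named atoms, in `C[CH:6]1C([C:3](N)=[O:7])[CH:4]1[NH2:1]>>[H]/[N:1]=[CH:4]/C1[C:3](N)([OH:7])[CH:6]1C`? This step is classed by the bonds that change in it: a carbon-carbon bond forms, a hydrogen-oxygen bond forms, a carbon-carbon bond breaks, a hydrogen-nitrogen bond breaks, a carbon-nitrogen single bond becomes a double bond and a carbon-oxygen double bond becomes a single bond; the other members are steps that start from one molecule, taken from a public data set and computed anew, that share this pattern. Of a structure only the changing bonds, and which of them have an atom in common, decide on membership; 10 non-hydrogen atoms is the largest member's size.

By label, you have to make C6-C3 and O7-H1, and you have to break C4-C6 and N1-H1. What are you starting from? The reactant is a cyclopropane with one substituent on each ring carbon. C4 bears an amino group, whose nitrogen is N1, and H1 is one of the two hydrogens on N1. C6 bears a methyl group. The third ring carbon has no label and bears a primary amide group: C3 is its carbonyl carbon, O7 its carbonyl oxygen, and C3 also carries an amino group. Now what is new in the product? C6-C3 closes a new cyclopropane made up of C6, C3 and the unlabelled carbon. C4 lies outside this ring, attached to the unlabelled carbon, and C4-N1 rises to a double bond, giving an imine with one hydrogen on C4 and one on N1. C3-O7 drops to a single bond, and C3 bears its amino group and a hydroxyl group made up of O7 and the former H1. At the saddle point, the reacting atoms form a ring of six atoms.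

In this class one molecule passes through the saddle point; its barriers here are measured from the minimum at the reactant end of the path, at B3LYP-D3(BJ)/def2-SVP, gas phase, on that level's own geometries and harmonic frequencies. The zero-point energy is the vibrational energy left at absolute zero; the saddle point's share less the starting point's is added to the electronic barrier. In electronic energy the barrier is 54.7 kcal/mol, with zero-point energy 51.4 kcal/mol: this step's correction comes to -3.3 kcal/mol. Over 53 counted steps of the class: a median correction of -3.3 kcal/mol, -4.6 kcal/mol to -1.9 kcal/mol for four in five; this step's correction lies inside that range. For a further step of the class: its electronic barrier less 3.3 kcal/mol, margin 1.4 kcal/mol: enough in at least four of five counted steps. Applied here the rule yields 51.4 kcal/mol, the calculation 51.4 kcal/mol; that leaves 0.0 kcal/mol, which is inside the margin. B3LYP-D3(BJ)/def2-SVP puts this step's electronic barrier too low: on the same geometries ωB97M-V/def2-TZVP gives 62.1 kcal/mol.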